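Start at the reactant end of the path, where no bond has begun to change and all there is to read is the drawing. The whole step, with its reacting atoms numbered, is `C=CC[C@H]1C[C@@H:6]2[CH:2]=[CH:9][C@@:5]1(C(=O)OC)[C:7](=O)[O:8]2>>C=CC[C@H]1C[CH:6]=[CH:2][CH:9]=[C:5]1C(=O)OC.O=[C:7]=[O:8]`. As drawn, from left to right, this step is a retro-Diels-Alder loss of carbon dioxide from the bicyclic adduct of a 2-pyrone and an alkene.

On the left stands one molecule with two bridgehead carbons, C5 and C6, tied to each other by three bridges of two atoms each. One bridge is the alkene: C9 is bonded to C5, C2 is bonded to C6, and C9-C2 is the drawn double bond. Another bridge is the lactone: C5 carries the carbonyl carbon C7, C7 carries the ring oxygen O8, and O8 closes onto C6. The remaining bridge holds no labelled atom: a ring methylene on C6 and, on C5, a ring carbon with one hydrogen and an allyl group.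

Now the groups at the reacting atoms. C5 carries no hydrogen: its four bonds go to C7, C9, the allyl-bearing ring carbon and the carbon of a methyl ester group. C6 carries one hydrogen, and its other three bonds go to O8, C2 and the ring methylene. C2 and C9 carry one hydrogen each and no other group. C7 carries its carbonyl oxygen. The ester group stands directly on C5, and the allyl group stands on the neighbouring ring carbon.

Two bonds break, C5-C7 and C6-O8, and both belong to the lactone bridge. C5-C7 joins carbon to carbon, and C6-O8 joins carbon to oxygen. That bridge leaves as one small molecule, with C7 between O8 and its carbonyl oxygen, and O8-C7 rises to a double bond in carbon dioxide. In the remaining ring, C5-C9 rises to a double bond, C2-C6 rises to a double bond, and C9-C2 drops to a single bond. No hydrogen moves. The product on the right is a six-membered carbon ring with two double bonds, linked through the single bond C9-C2. The ester group now stands on an alkene carbon, C5, and the ring methylene stands next to the alkene carbon C6. The allyl group and the ester group are drawn alike on both sides.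

Energies are electronic, at B3LYP-D3(BJ)/def2-SVP in the gas phase, counted from the minimum at the reactant end of the path; how far a bond has come means the share made of its change in Wiberg bond order between the path's two ends. 28.6 kcal/mol is the barrier, -13.9 kcal/mol the reaction energy. At the saddle point C5-C7 measures 1.83 Å (bond order 0.55) and C6-O8 measures 2.15 Å (bond order 0.28). On the mean the two breaking bonds have come 54% of their way at the saddle point; the 246 steps of its class computed alike show a median of 54%, eight of ten between 53% and 55%: this step lies at that median. Cut in two at their median reaction energy, -9.5 kcal/mol, these steps stand so: the more downhill half has its saddle points at a median of 54%, the other half at 54%: within a point of each other: in this class the two halves do not part; this step is of the more downhill half. Its class beside two others computed alike, in the order of their median reaction energies; each gives that median and the median of how far the bonds have come at the saddle points: a [2+2] cycloaddition of a ketene with an alkyne to a cyclobutenone, 54 steps: -40.7 kcal/mol, 36%; this step's class, 246 steps: -9.5 kcal/mol, 54%; a 1,5-electrocyclisation of a vinyldiazo compound to a 3H-pyrazole, 81 steps: -4.2 kcal/mol, 41%. Of every 100 steps of this step's class 0 have the bond in C5-C7's place further along at the saddle point, 100 the one in C6-O8's place, and in 0 the two are level or no call can be made; in this step C6-O8 is the further along. Eight of ten or more of the steps of this step's class keep within one point of its median; allow for as much on a next step of the class. With the geometries unchanged, a better level, ωB97M-V/def2-TZVP, gives this step a barrier of 35.6 kcal/mol and a reaction energy of -9.2 kcal/mol. At ωB97M-V/def2-TZVP the median reaction energy for the 1,5-electrocyclisation of a vinyldiazo compound to a 3H-pyrazole would be about -11 kcal/mol in place of -4.2 kcal/mol.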